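At the reactant end of the path every bond is as drawn on the left: `CC(C)[C@@:3](C)([CH3:6])[S@@:7](C)=[O:5]>>CC(C)[C:3](C)=[CH2:6].C[S:7][OH:5]`. As drawn, from left to right, this step is a sulfoxide syn elimination.

Note to self: go atom by atom. The left side is one molecule, `CC(C)C(C)(C)[S@@](C)=O`, a sulfoxide. S7 has three neighbours there: a methyl group, O5 through a double bond, and C3. That methyl group stays on sulfur from one end of the step to the other. C3 is the carbon that bears the sulfur, and it has no hydrogen of its own: its four neighbours are S7, C6, a methyl group and an isopropyl group. C6 is itself a methyl carbon, so C3 carries two methyl groups on the left, and the labels pick out one of them as the reacting one. H6 is one of the three hydrogens on C6. The isopropyl carbon joined to C3 bears a hydrogen too, but as drawn that hydrogen stays where it is, and the isopropyl group reappears intact on the right.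

The right side is two molecules: `[CH2:6]=[C:3](C)C(C)C`, an alkene, and `C[S:7][OH:5]`, a sulfenic acid. Now the bonds. H6-C6 breaks and H6-O5 forms, so H6 goes from carbon C6 to oxygen O5. C3-S7 breaks, and that parts the sulfur fragment from the carbon skeleton. C6-C3 rises to a double bond, and S7-O5 drops to a single bond. So two bonds break, one forms and two change their order, all in the same step.

Where each atom ends up: C3 is an alkene carbon bearing the methyl group, the isopropyl group and C6. C6 is a methylene end with its two remaining hydrogens. S7 has two neighbours, its methyl group and O5, and O5 stands between S7 and H6. Formal charges appear on neither side of the drawing: one neutral molecule goes to two neutral molecules. The atoms H6, O5, S7, C3 and C6 are the reacting atoms, and everything else in the drawing comes through as it stands.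

Energies are electronic, at B3LYP-D3(BJ)/def2-SVP in the gas phase, counted from the minimum at the reactant end of the path; how far a bond has come means the share made of its change in Wiberg bond order between the path's two ends. The step has a barrier of 19.9 kcal/mol and a reaction energy of +0.2 kcal/mol. The saddle point in numbers: H6-O5 1.31 Å (bond order 0.38), H6-C6 1.31 Å (bond order 0.51) and C3-S7 2.53 Å (bond order 0.34). On the mean the three forming and breaking bonds have come 50% of their way at the saddle point; the 34 steps of its class computed alike show a median of 50%, eight of ten between 49% and 52%: this step lies at that median. Halved at the median of their reaction energies, +1.1 kcal/mol, these steps show a median of 50% at the saddle points of the half with the lower reaction energies and of 51% in the other half: within a point of each other: in this class the two halves do not part; this step is of the half with the lower reaction energies. Three classes, computed alike and ordered by their median reaction energies, each with that median and, behind it, the median of how far the bonds have come at its saddle points: 1,474 steps of the kind a 1,3-dipolar cycloaddition of a nitrile oxide to an alkene: -34.6 kcal/mol, 26%; 148 steps of the kind a transfer of two hydrogens from an amine borane to a carbonyl group: -16.1 kcal/mol, 38%; this step's own class, 34 steps: +1.1 kcal/mol, 50%. On a next step of this step's class allow for 2 points to either side of the class's median: eight of ten or more of its steps lie within that. The def2-SVP basis is too small for the bonds of oxidised sulfur. With the geometries unchanged, a better level, ωB97M-V/def2-TZVP, gives this step a barrier of 31.9 kcal/mol and a reaction energy of +8.6 kcal/mol. At ωB97M-V/def2-TZVP the median reaction energy for this step's class would be about +10 kcal/mol in place of +1.1 kcal/mol. At ωB97M-V/def2-TZVP the median reaction energy for the 1,3-dipolar cycloaddition of a nitrile oxide to an alkene would be about -45 kcal/mol in place of -34.6 kcal/mol.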